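A forecaster working blind could see the structures of the two molecules, the bonds that change in the step, the level, the medium and the question asked. It could see none of what the calculation holds: no energy, no length, no orbital level. What follows takes the structures first, then the reasoning built on them, and then the calculation, item by item.

The step as drawn is `[N-:1]=[N+:7]=[O:4].CC(C)(C)OC(=O)[C:8](C)=[CH2:6]>>CC(C)(C)OC(=O)[C@@:8]1(C)[N:1]=[N:7][O:4][CH2:6]1`. The step drawn here, read from left to right, is a 1,3-dipolar cycloaddition of nitrous oxide to an alkene. Partner A is `[N-:1]=[N+:7]=[O:4]`, which bears N1, O4 and N7, and partner B is `[CH2:6]=[C:8](C)C(=O)OC(C)(C)C`, which bears C6 and C8. Partner A is a chain of three atoms, with N7 in the middle, N1 at one end and O4 at the other. Partner B has the double bond C6-C8. C6 is a methylene end, and C8 carries a methyl group and the ester group. In the drawn product O4 is bonded to C6 and N1 to C8, and the ring of five atoms runs C8, N1, N7, O4, C6. Two bonds form, O4-C6 and N1-C8. C6-C8 drops to a single bond, and O4-N7 drops to a single bond. Those are the drawn facts on which any estimate has to rest.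

From these structures the forecaster reasoned that nitrous oxide should be a reluctant dipole, with frontier orbitals poorly matched to an ordinary alkene. It reasoned that the ester group on C8 should help slightly. The forecaster expected two forming bonds of unequal length at the transition state. The oxygen end should reach the terminal carbon C6 more easily, so O4-C6 should be the shorter of the two. The forecaster argued that N1-C8 should trail, with the methyl group and the ester group both standing at C8. It judged that the bonds lost within nitrous oxide and the alkene should offset the gain from the two new bonds. The forecaster concluded that the transition state should sit near the middle of the path. It guessed one figure for the barrier above the weakly bound complex of the two partners, and it guessed one length for each forming bond.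

Now to the calculation. The path runs in one stage, with a saddle point that has a single imaginary frequency of 456i cm-1. Of the stretching of the two forming bonds in the imaginary mode, O4-C6 makes up 54%. The frontier levels of the two molecules come next. For partner A, the calculation places the HOMO of partner A at -9.4 eV at B3LYP-D3(BJ)/def2-SVP and the LUMO of partner A at -0.5 eV at B3LYP-D3(BJ)/def2-SVP. Partner B has the HOMO of partner B at -7.3 eV at B3LYP-D3(BJ)/def2-SVP and the LUMO of partner B at -1.1 eV at B3LYP-D3(BJ)/def2-SVP. The gap from the HOMO of partner A to the LUMO of partner B at B3LYP-D3(BJ)/def2-SVP, 8.2 eV, is larger than the gap from the HOMO of partner B to the LUMO of partner A at B3LYP-D3(BJ)/def2-SVP, 6.8 eV.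

The height of the saddle point is the next question. Unless something else is named, barriers are counted from the complex of the two partners and given in electronic energy with zero-point energy, in the gas phase, at ωB97M-V/def2-TZVP//B3LYP-D3(BJ)/def2-SVP. On the geometries optimised at B3LYP-D3(BJ)/def2-SVP, the saddle point's and those of the minima on both sides, the barrier in electronic energy with zero-point energy above the complex of the two partners in the gas phase comes to 28.8 kcal/mol at B3LYP-D3(BJ)/def2-SVP, 26.7 kcal/mol at B3LYP-D3(BJ)/6-31G(d), 30.5 kcal/mol at B3LYP-D3(BJ)/def2-TZVP, 29.7 kcal/mol at PBE0-D3(BJ)/def2-TZVP and 32.3 kcal/mol at ωB97M-V/def2-TZVP. The blind forecast of 30.0 kcal/mol for the barrier in electronic energy with zero-point energy above the complex of the two partners at ωB97M-V/def2-TZVP//B3LYP-D3(BJ)/def2-SVP in the gas phase turned out 2.3 kcal/mol too low. The step closes with a reaction energy that comes to -2.8 kcal/mol in electronic energy with zero-point energy between the minima at the two ends of the path at ωB97M-V/def2-TZVP//B3LYP-D3(BJ)/def2-SVP in the gas phase.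

The geometry of the saddle point speaks to the two lengths. The computed path ends with O4-C6 measuring 1.44 Å at the product end of the path, and its saddle point has O4-C6 measuring 1.98 Å at the transition state. The forecast of 2.05 Å for O4-C6 turned out 0.07 Å too long, which counts as a hit. On the nitrogen side the corresponding values are N1-C8 measuring 1.50 Å at the product end of the path and N1-C8 measuring 2.07 Å at the transition state. The forecast of 2.30 Å for N1-C8 turned out 0.23 Å too long.

One question remains: where on the path the saddle point stands. The bond orders are of Wiberg's kind, in the IAO basis and the charges are IAO charges, at B3LYP-D3(BJ)/def2-SVP. The bond order of O4-C6 at the transition state, 0.40, and that of N1-C8, 0.39, are about the same. Among the bonds already present in the partners, the calculation has an O4-N7 bond order of 1.37 at the transition state, a C6-C8 bond order of 1.42 and an N1-N7 bond order of 2.11. Between the two molecules, partner B has given up 0.13 e of charge at the transition state, and partner A has taken up 0.13 e of charge at the transition state. O4-C6 has made 43% of its change in bond order at the transition state, and N1-C8 has made 42% of its change in bond order. The two forming bonds have made 42% of their change in bond order on average. The blind forecast that the transition state would be central holds: this is a central transition state.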